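`COC(=O)[C:9](C#N)=[N+:4]=[N-:6].CS[C:5]#[CH:1]`

Let us draw the ring on the board: five atoms, C9, N4, N6, C5 and C1, and every bond that changes in this reaction lies on that ring. Three of the atoms come from the diazo compound `COC(=O)[C:9](C#N)=[N+:4]=[N-:6]`, where C9 carries a methyl ester group and a cyano group and is joined through N4 to the terminal N6. The other two come from the alkyne `CS[C:5]#[CH:1]`, where C5 bears the methylthio group and C1 bears only a hydrogen. The product we write as `COC(=O)[C@:9]1(C#N)[N:4]=[N:6][C:5](SC)=[CH:1]1`.

Now we go round the ring bond by bond. C9-C1 forms, and N6-C5 forms; these two close the ring. The bond C9-N4, drawn double in the diazo compound, drops to a single bond. The bond C1-C5, drawn triple in the alkyne, is a double bond in the product. In the product C9 has four single bonds, to the ester carbon, the cyano carbon, N4 and C1, so it is a stereocentre. The sulfur-bearing C5 ends up next to N6, and the unsubstituted C1 next to C9.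

What do we want to know? How long are the two new bonds where the stretch of bond change opens, and what has the energy come to there? Where on that stretch does the transition state lie, and how long are the same two bonds at that place? How high is the barrier? And do the changes run in a single sweep or in separate episodes?

Two conventions go on the side of the board. On energies, barriers are counted from the complex of the two partners; unless something else is named they are given in electronic energy, in the gas phase, at B3LYP-D3(BJ)/def2-SVP. On bonding, by bond order is meant the Wiberg bond order in the IAO basis, by charge the IAO charge.

We begin at the reactant end and look at the two gaps across the ring, from C9 to C1 and from N6 to C5. In the calculation, 1% into the stretch of the path in which the bonds change, the electronic energy at B3LYP-D3(BJ)/def2-SVP in the gas phase stands at 12.8 kcal/mol above the complex of the two partners; C9-C1 is 2.55 Å long (bond order 0.06), N6-C5 is 2.58 Å long (0.05).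

Next we look for the top of the energy curve, keeping our eyes on the same two distances and their bond orders. The transition state comes at 34% of the stretch of the path in which the bonds change. At that place, 34% into the stretch of the path in which the bonds change, the electronic energy at B3LYP-D3(BJ)/def2-SVP in the gas phase stands at 21.7 kcal/mol above the complex of the two partners; C9-C1 is 2.19 Å long (bond order 0.31), N6-C5 is 2.24 Å long (0.29). On the position of this point, judged by how far the bond changes have come, the transition state is early.

How are the changes spread over the path? For the carbon-carbon contact, C9-C1 reaches half of its change at 47% of the stretch of the path in which the bonds change. For the nitrogen-carbon contact, N6-C5 reaches half of its change at 53% of that stretch. As for the course as a whole, along the path the bonds change in one stage.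

That leaves the height. The optimised saddle point corresponds to a barrier of 21.7 kcal/mol in electronic energy above the complex of the two partners at B3LYP-D3(BJ)/def2-SVP in the gas phase. On the same geometries, the second method yields a barrier of 23.9 kcal/mol in electronic energy above the complex of the two partners at ωB97M-V/def2-TZVP//B3LYP-D3(BJ)/def2-SVP in the gas phase.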